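Which end of `[N-]=[N+]=O` bonds to which carbon of `CC(C)=COc1ccccc1`? Let us put the atoms on the board with their labels. The three-atom molecule is `[N-:6]=[N+:5]=[O:8]`: N6 stands at one terminus with a formal negative charge, N5 stands in the middle with a formal positive charge, and O8 stands at the other terminus. The second molecule is `C[C:1](C)=[CH:9]Oc1ccccc1`: C1 carries the two methyl groups, C9 carries one hydrogen and the phenoxy group, and a double bond joins C1 to C9.

There are two ways to lay one molecule across the other. We draw the methyl-bearing carbon at nitrogen path as `[N-:6]=[N+:5]=[O:8].C[C:1](C)=[CH:9]Oc1ccccc1>>C[C:1]1(C)[N:6]=[N:5][O:8][C@H:9]1Oc1ccccc1`. Here O8-C9 forms and N6-C1 forms, and the product is `C[C:1]1(C)[N:6]=[N:5][O:8][C@H:9]1Oc1ccccc1`. In that ring C9 carries two oxygens, O8 and the phenoxy oxygen, while C1 carries N6 and both methyl groups. Beside it we draw the methyl-bearing carbon at oxygen path as `[N-:6]=[N+:5]=[O:8].C[C:1](C)=[CH:9]Oc1ccccc1>>C[C:1]1(C)[O:8][N:5]=[N:6][C@@H:9]1Oc1ccccc1`. Here O8-C1 forms and N6-C9 forms, and the product is `C[C:1]1(C)[O:8][N:5]=[N:6][C@@H:9]1Oc1ccccc1`. In this ring C1 carries O8 and both methyl groups, and C9 carries N6 and the phenoxy oxygen. Both products are rings of five atoms, built from C1, C9, O8, N5 and N6 in a different sequence. On both paths O8-N5 drops to a single bond and C1-C9 drops to a single bond.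

We want to follow the bonds along each path, and for that we need a yardstick. By bond order is meant the Wiberg bond order in the IAO basis, at B3LYP-D3(BJ)/def2-SVP. Three things stay open on the board. How far have the new bonds come at each transition state? How high is each barrier? And what distinguishes the two transition states from each other?

We begin with the pair O8-C9 and N6-C1, on a path whose reacting atoms form a ring of five atoms at the transition state. O8-C9 has covered 27% of the way to its product bond order at the transition state of the methyl-bearing carbon at nitrogen path, and N6-C1 has covered 45% of the way to its product bond order. Looking at the pair, the two forming bonds have made 36% of their change in bond order on average.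

We turn to the pair O8-C1 and N6-C9, where the reacting atoms again form a ring of five atoms at the transition state. O8-C1 has covered 34% of the way to its product bond order at the transition state of the methyl-bearing carbon at oxygen path, and N6-C9 has covered 42% of the way to its product bond order. Looking at this pair, the two forming bonds have made 38% of their change in bond order on average.

We come now to the heights of the two transition states; here the level is ωB97M-V/def2-TZVP//B3LYP-D3(BJ)/def2-SVP in the gas phase, energies are told in electronic energy and a barrier is measured from the separated molecules, save where something else is named. Setting the two side by side, going from the methyl-bearing carbon at oxygen path to the methyl-bearing carbon at nitrogen path lowers the barrier in electronic energy above the separated molecules at ωB97M-V/def2-TZVP//B3LYP-D3(BJ)/def2-SVP in the gas phase by 2.4 kcal/mol, from 30.3 kcal/mol to 27.9 kcal/mol. For our opening question, the methyl-bearing carbon at nitrogen path is favoured over the methyl-bearing carbon at oxygen path, of the paths computed.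

Now we compare the two transition states, one question at a time. How much bond-making has each path done by then? The mean share of their change in bond order that the two forming bonds have made at the transition state of the methyl-bearing carbon at oxygen path, 38%, and that at the transition state of the methyl-bearing carbon at nitrogen path, 36%, are about the same. How evenly is it shared between the two new bonds? The synchronicity at the transition state of the methyl-bearing carbon at oxygen path, 0.89, is larger than that at the transition state of the methyl-bearing carbon at nitrogen path, 0.75. On the path we drew at the start, which new bond trails? At the transition state of the methyl-bearing carbon at nitrogen path, O8-C9 is less advanced than N6-C1. Where do the saddle points stand between the reactants and the products? The transition state is early in both paths.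

We go on to the two rings themselves. The reaction energy in electronic energy between the separate, relaxed molecules of the two sides at ωB97M-V/def2-TZVP//B3LYP-D3(BJ)/def2-SVP in the gas phase on the methyl-bearing carbon at oxygen path, -13.6 kcal/mol, is higher than that on the methyl-bearing carbon at nitrogen path, -18.0 kcal/mol. One more pair of barriers is left for us to read: the barrier in electronic energy above the separated molecules at B3LYP-D3(BJ)/def2-SVP in the gas phase on the methyl-bearing carbon at oxygen path, 24.3 kcal/mol, is higher than that on the methyl-bearing carbon at nitrogen path, 21.7 kcal/mol.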